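Student: When somebody quotes "the barrier" for this cycloaddition, which number do they mean?

Tutor: Start with the drawn structures. The diene `[CH:2]1=[CH:8]C2([CH:7]=[CH:1]1)CC2` is a five-membered ring whose one saturated carbon is shared with a cyclopropane ring. That spiro carbon is joined to both diene ends, C8 and C7. The partner `[CH2:4]=[CH2:6]` carries only hydrogens on C4 and C6. Two new bonds are needed: C8-C4 forms and C7-C6 forms. C8-C2 drops to a single bond, C1-C7 drops to a single bond, C4-C6 drops to a single bond, and C2-C1 rises to a double bond. The reacting atoms make a ring of six at the transition state, and the outcome is `C1=C[C@H]2CC[C@@H]1C21CC1`.

A forecaster who saw only these structures reasoned that the ring locks the diene into the shape needed for addition. It reasoned that the alkene has no group to polarise it, so the cost should be that of bending both partners. The forecaster thought the cyclopropane sits apart from the forming bonds, and it expected the spiro carbon to add slightly to the climb. For the reaction energy, it argued that trading two pi bonds for two sigma bonds should release much energy, and that the small ring on the bridge should trim this somewhat.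

Before any energy, a convention: the level is ωB97M-V/def2-TZVP//B3LYP-D3(BJ)/def2-SVP in the gas phase and the energies are given in electronic energy, unless something else is named; a barrier is counted from the separated molecules. For this saddle point the calculation gives a barrier in electronic energy above the separated molecules at ωB97M-V/def2-TZVP//B3LYP-D3(BJ)/def2-SVP in the gas phase that comes to 20.3 kcal/mol. The blind forecast of 18.0 kcal/mol for the barrier in electronic energy above the separated molecules at ωB97M-V/def2-TZVP//B3LYP-D3(BJ)/def2-SVP in the gas phase came out 2.3 kcal/mol too low. On the energy of the whole step, the blind forecast of -34.0 kcal/mol for the reaction energy in electronic energy between the separate, relaxed molecules of the two sides at ωB97M-V/def2-TZVP//B3LYP-D3(BJ)/def2-SVP in the gas phase came out 6.2 kcal/mol too low.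

Now change the starting point of the count. The two partners can settle into a complex, and from there one finds a barrier in electronic energy above the complex of the two partners at ωB97M-V/def2-TZVP//B3LYP-D3(BJ)/def2-SVP in the gas phase that comes to 23.4 kcal/mol. At the level of the geometry itself, counted from the complex of the two partners the barrier in electronic energy at B3LYP-D3(BJ)/def2-SVP in the gas phase is 3.9 kcal/mol higher than counted from the separated molecules. One caution: in a basis of this size each partner borrows the other's basis functions once the two are close, which lowers the complex and the transition state by a few kcal/mol against the separated molecules (basis-set superposition).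

Next keep the geometries and change the level. Side by side, with the saddle point and the minima on both sides kept as optimised at B3LYP-D3(BJ)/def2-SVP, the barrier in electronic energy above the separated molecules in the gas phase comes to 15.4 kcal/mol at B3LYP-D3(BJ)/def2-SVP, 20.0 kcal/mol at M06-2X/def2-TZVP, 15.2 kcal/mol at PBE0-D3(BJ)/def2-TZVP, 17.5 kcal/mol at ωB97M-V/def2-SVP and 20.3 kcal/mol at ωB97M-V/def2-TZVP. Against the geometry's own level, going from B3LYP-D3(BJ)/def2-SVP to M06-2X/def2-TZVP//B3LYP-D3(BJ)/def2-SVP, in electronic energy in the gas phase, raises the barrier, counted from the separated molecules, by 4.6 kcal/mol. For another functional, going from B3LYP-D3(BJ)/def2-SVP to PBE0-D3(BJ)/def2-TZVP//B3LYP-D3(BJ)/def2-SVP, in electronic energy in the gas phase, moves the barrier, counted from the separated molecules, by 0.3 kcal/mol, which counts as about the same. Finally, going from B3LYP-D3(BJ)/def2-SVP to ωB97M-V/def2-SVP//B3LYP-D3(BJ)/def2-SVP, in electronic energy in the gas phase, raises the barrier, counted from the separated molecules, by 2.1 kcal/mol.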